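I start with what is drawn. The reactant is `N[C:3](N)=[N:2][CH2:4][CH:5]=O`. C3 carries two amino groups and is doubly bonded to N2. N2 is singly bonded to the methylene carbon C4. C4 in turn holds C5, and C5 is the carbon of a formyl group.

The product is `N[C:3](N)([N:2]=[CH2:4])[CH:5]=O`. Now the formyl carbon sits on C3, beside the two amino groups. So C4-C5 breaks and C3-C5 forms. C3-N2 drops to a single bond. C4-N2 rises to a double bond. The formyl group moves from one neighbour of N2 to the other. The reacting atoms C3, N2, C4 and C5 form a ring of four atoms at the transition state.

What would one expect from the drawing alone? The forecaster reasoned that the delocalisation of the guanidine unit would be given up as C3 becomes saturated. It reasoned that the step should therefore cost energy, and that the transition state should be late. The forecaster pictured the acyl carbon bridging between C4 and C3 through its carbonyl group. It expected the new bond to C3 to build while the old bond to C4 was still intact, and it expected the old bond to let go only once the bridge stood. The forecaster concluded that the path would run in two stages over a single transition state. It expected the climb to be costly for a sigma bond migrating in the gas phase.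

Now I walk the path. I fix my conventions before any number. For the energies, barriers are counted from the minimum at the reactant end of the path; unless something else is named they are given in electronic energy, in the gas phase, at B3LYP-D3(BJ)/def2-SVP. For the bonds, the bond orders are of Wiberg's kind, in the IAO basis.

I begin at the reactant end and look at the two bonds to C5. In the calculation, 3% into the stretch of the path in which the bonds change, the electronic energy at B3LYP-D3(BJ)/def2-SVP in the gas phase stands at 24.3 kcal/mol above the minimum at the reactant end of the path; C3-C5 is 2.43 Å long (bond order 0.05), C4-C5 is 1.68 Å long (0.89).

Next I want the top of the path. Where does it lie? The transition state lies at 44% of the stretch of the path in which the bonds change. The computed profile has a 79.4 kcal/mol barrier in electronic energy above the minimum at the reactant end of the path at B3LYP-D3(BJ)/def2-SVP in the gas phase. A second level on the same geometry gives an 83.1 kcal/mol barrier in electronic energy above the minimum at the reactant end of the path at ωB97M-V/def2-TZVP//B3LYP-D3(BJ)/def2-SVP in the gas phase. On the height: the blind forecast of 48.0 kcal/mol for the barrier in electronic energy above the minimum at the reactant end of the path at B3LYP-D3(BJ)/def2-SVP in the gas phase came out 31.4 kcal/mol too low.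

Which of the two bonds to C5 has come further at that top? The bond orders say that at the transition state, C4-C5 is further along than C3-C5. As for where the saddle point sits among the bond changes, the blind forecast that the transition state would be late does not hold: judged by how far the bond changes have come, the transition state is central.

I want the midpoints of both bonds too. C4-C5 is half changed at 40% of the stretch of the path in which the bonds change. C3-C5 is half changed at 60% of that stretch. The sequence: the blind forecast that C3-C5 would change before C4-C5 along the path does not hold: along the path C3-C5 lags behind C4-C5.

I move on toward the product end and look at the same two distances again. There, 74% into the stretch of the path in which the bonds change, the electronic energy at B3LYP-D3(BJ)/def2-SVP in the gas phase stands at 57.1 kcal/mol above the minimum at the reactant end of the path; C3-C5 is 1.89 Å long (bond order 0.63), C4-C5 is 2.44 Å long (0.13).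

One question remains, the shape of the whole path. The blind forecast that the path would run in two stages does not hold: along the path the bonds change in one stage.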